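Start with the bonds that have to change in `O[C@:9]12C[C@H]1[O:8][CH2:4]2>>O[C@@H:9]1C[C@H]1[O+:8]=[CH-:4]`: C9-H4 forms, C4-H4 breaks and C9-C4 breaks.

What do you see on the left? The reactant holds a three-membered ring and a four-membered ring that share a carbon-carbon bond, and the oxygen of the four-membered ring is O8. The hydroxyl group stands on C9, and C4 carries two hydrogens, one of them H4. And on the right? The four-membered ring has opened, the three-membered ring is still there, and C9 now bears the former H4. C4 keeps one hydrogen and is bonded to O8 alone. The drawing puts a formal positive charge on O8 and a formal negative charge on C4, and O8-C4 rises to a double bond. So H4 travels from C4 to C9 in the same step as C9-C4 is lost. At the saddle point, C4, C9 and H4 form a three-membered ring, and O8-C4 lies outside it.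

The saddle point and the minima on both sides were optimised at B3LYP-D3(BJ)/def2-SVP, and every other level here is a single point on those geometries. How high is the barrier, then, and how far does the number differ from level to level? What does the dispersion term do to it?

For the energies that now come, the level is B3LYP-D3(BJ)/def2-SVP in the gas phase and the energies are given in electronic energy, unless something else is named; a barrier is counted from the minimum at the reactant end of the path. The calculation gives an 82.9 kcal/mol barrier in electronic energy above the minimum at the reactant end of the path at B3LYP-D3(BJ)/def2-SVP in the gas phase. The first single point brings an 83.2 kcal/mol barrier in electronic energy above the minimum at the reactant end of the path at B3LYP/def2-SVP//B3LYP-D3(BJ)/def2-SVP in the gas phase. The second brings an 85.8 kcal/mol barrier in electronic energy above the minimum at the reactant end of the path at M06-2X/def2-TZVP//B3LYP-D3(BJ)/def2-SVP in the gas phase. The third brings an 84.7 kcal/mol barrier in electronic energy above the minimum at the reactant end of the path at ωB97M-V/def2-TZVP//B3LYP-D3(BJ)/def2-SVP in the gas phase.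

Now take the two ends of the path, in the same order. You begin with a 44.5 kcal/mol reaction energy in electronic energy between the minima at the two ends of the path at B3LYP-D3(BJ)/def2-SVP in the gas phase. The first single point brings a 44.0 kcal/mol reaction energy in electronic energy between the minima at the two ends of the path at B3LYP/def2-SVP//B3LYP-D3(BJ)/def2-SVP in the gas phase. The second brings a 45.1 kcal/mol reaction energy in electronic energy between the minima at the two ends of the path at M06-2X/def2-TZVP//B3LYP-D3(BJ)/def2-SVP in the gas phase. The third brings a 44.7 kcal/mol reaction energy in electronic energy between the minima at the two ends of the path at ωB97M-V/def2-TZVP//B3LYP-D3(BJ)/def2-SVP in the gas phase.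

Back to the barrier, and to the dispersion term. At B3LYP-D3(BJ)/def2-SVP, in electronic energy, the D3(BJ) dispersion term moves the barrier, counted from the minimum at the reactant end of the path, by 0.3 kcal/mol, which counts as about the same. And the shifts against the level of the geometry? In electronic energy in the gas phase, the change from B3LYP-D3(BJ)/def2-SVP to M06-2X/def2-TZVP//B3LYP-D3(BJ)/def2-SVP raises the barrier, counted from the minimum at the reactant end of the path, by 2.9 kcal/mol. For the last single point, in electronic energy in the gas phase, the change from B3LYP-D3(BJ)/def2-SVP to ωB97M-V/def2-TZVP//B3LYP-D3(BJ)/def2-SVP raises the barrier, counted from the minimum at the reactant end of the path, by 1.8 kcal/mol.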